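`Clc1ccccc1[N:1]=[C:10]=[N:8]c1ccccc1Cl.[O:5]=[CH:4][OH:3]`

Which bonds change when formic acid adds to this carbodiimide, and what barrier does the calculation give for the step?

Each nitrogen of the carbodiimide, N1 and N8, carries a chlorophenyl group, with the chlorine on the ring carbon next to the one bonded to nitrogen. Between these two nitrogens stands C10, which bears no further group. In formic acid, C4 bears one hydrogen, the doubly bonded oxygen O5 and the hydroxyl oxygen O3, and H3 sits on O3. The reaction as drawn is `Clc1ccccc1[N:1]=[C:10]=[N:8]c1ccccc1Cl.[O:5]=[CH:4][OH:3]>>Clc1ccccc1[NH:1]/[C:10](=[N:8]/c1ccccc1Cl)[O:5][CH:4]=[O:3]`. The step drawn here, read from left to right, is an addition of a carboxylic acid to a carbodiimide over a ring of six, giving the O-acylisourea.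

Two bonds form and one breaks. The doubly bonded oxygen of the acid attaches to the central carbon of the carbodiimide: C10-O5 forms. The acidic hydrogen changes partner: O3-H3 breaks and N1-H3 forms. The two nitrogens are alike as drawn, and the drawing takes N1 as the one that receives the hydrogen. Within the acid, the two carbon-oxygen bonds exchange their roles: O5-C4 drops to a single bond and C4-O3 rises to a double bond. In the carbodiimide, N1-C10 drops to a single bond. New in the product is the link through O5 between C10 and C4: C10 now bears O5 as a third neighbour, N1 bears the former H3 beside its chlorophenyl group, and O3 is the carbonyl oxygen of the formyl group on O5.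

The class here is one where two molecules meet at the saddle point; the barriers stand above the separated molecules, and B3LYP-D3(BJ)/def2-SVP supplied energies, geometries and harmonic frequencies, for ideal gases at 298.15 K, 1 atm each. The Gibbs free energy of activation is the electronic barrier plus the changes in zero-point energy and thermal enthalpy, plus the entropy term, which is minus the temperature times the change in entropy. A correction of +9.3 kcal/mol leads from this step's barrier of 4.3 kcal/mol in electronic energy to 13.6 kcal/mol in free energy. By itself the entropy term is +11.1 kcal/mol: two molecules that moved freely are one unit at the saddle point, and that motion is now vibration. Four in five of 53 counted steps of the class show a correction from +9.5 kcal/mol to +11.4 kcal/mol, median +10.4 kcal/mol; this step's correction lies under that range. A margin of 1.0 kcal/mol around the electronic barrier plus 10.4 kcal/mol took in at least four in five of these steps: keep it for a further step. Here: 4.3 kcal/mol plus 10.4 kcal/mol makes 14.7 kcal/mol, against 13.6 kcal/mol computed: 1.1 kcal/mol apart, outside the margin. With the geometries unchanged, a better level, ωB97M-V/def2-TZVP, gives this step an electronic barrier of 10.9 kcal/mol.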